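I look at the reactant first: `CO[C:5](=[CH2:9])[O:3][CH2:8][C:1](c1cccc(Cl)c1)=[CH2:7]`. C5 carries three things: a methoxy group, the oxygen O3 and a double bond to the methylene end C9. O3 is bonded to the methylene C8. C8 is bonded to C1. C1 carries a chlorophenyl group and a double bond to a second methylene end, C7. So C7, C8 and C9 are bare methylene carbons, and the substituents on the chain sit on C5 and C1.

I trace the chain: C9, C5, O3, C8, C1, C7. That is six atoms in a row, with a double bond at each end. C7 and C9 are the two ends, so a bond between them closes a ring of six atoms.

The reaction as drawn is `CO[C:5](=[CH2:9])[O:3][CH2:8][C:1](c1cccc(Cl)c1)=[CH2:7]>>CO[C:5]([CH2:9][CH2:7][C:1](c1cccc(Cl)c1)=[CH2:8])=[O:3]`. C9-C7 forms. O3-C8 breaks. C5-O3 rises to a double bond, and C5 becomes the carbonyl carbon of an ester. C8-C1 rises to a double bond. C9-C5 drops to a single bond. C1-C7 drops to a single bond. The methoxy group stays on C5. The chlorophenyl group stays on C1.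

Now the fork. Both paths make and break the very same bonds. They start from the same reactant and reach the same product. What separates them is a name. At the saddle point of one path the six atoms lie roughly as in the chair form of cyclohexane. At the saddle point of the other they lie roughly as in its boat form. I call them the chair path and the boat path.

I ask what the structures alone would lead one to expect. The forecaster reasoned that no substituent on C7, C8 or C9 would cripple the chair or rescue the boat. The forecaster thought that the boat would carry eclipsing in its ring. The forecaster thought that the aryl group might also sit nearer the methoxy group in the boat. It judged that the chlorophenyl group would act on both forms alike. The forecaster expected that the chair path would have the lower barrier. It also guessed a size for the gap between the two barriers.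

Now I need energies: here the level is ωB97M-V/def2-TZVP//B3LYP-D3(BJ)/def2-SVP in the gas phase, energies are told in electronic energy and a barrier is measured from the reactant at its lowest located minimum, save where something else is named. First the order of the two paths: the blind forecast that the chair path would have the lower barrier holds: the barrier in electronic energy above the reactant at its lowest located minimum at ωB97M-V/def2-TZVP//B3LYP-D3(BJ)/def2-SVP in the gas phase on the boat path, 26.2 kcal/mol, is higher than that on the chair path, 23.2 kcal/mol. The blind forecast of 4.0 kcal/mol for the gap by which the chair path would lie below the other, both barriers taken in electronic energy above the reactant at its lowest located minimum at ωB97M-V/def2-TZVP//B3LYP-D3(BJ)/def2-SVP in the gas phase, came out 1.0 kcal/mol too large, which counts as a hit.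

I keep the difference in front of me: the barrier in electronic energy above the reactant at its lowest located minimum at ωB97M-V/def2-TZVP//B3LYP-D3(BJ)/def2-SVP in the gas phase of the boat path lies 3.0 kcal/mol above that of the chair path. The chair path is favoured over the boat path, of the paths computed.

Now, what sets the two transition states apart? I start at the far end, with the product `C=C(CCC(=O)OC)c1cccc(Cl)c1`, a methyl ester that carries the chlorophenyl group on its alkene. Both paths reach it. The reaction energy in electronic energy between the reactant and the product, each at its lowest located minimum at ωB97M-V/def2-TZVP//B3LYP-D3(BJ)/def2-SVP in the gas phase on the chair path, -36.7 kcal/mol, and that on the boat path, -37.0 kcal/mol, are about the same.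

Then I go back to the saddle points and ask how far the bonds have come. The bond orders are of Wiberg's kind, in the IAO basis and the charges are IAO charges, at B3LYP-D3(BJ)/def2-SVP. The transition state is early in both paths. The two paths are about the same in the share of its change in bond order that C9-C7 has made, the share of its change in bond order that O3-C8 has made, the charge on O3, the charge on C8 and the charge on C7, all at the transition state. For the boat path I can also rank the two drawn bonds: O3-C8 is further along than C9-C7 at the boat transition state.

Then I look at C9, the carbon at one end of the new bond. I set C9 with a charge of -0.36 e at the chair transition state beside C9 with a charge of -0.38 e at the boat transition state.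

Last I take the two barriers once more: the barrier in electronic energy above the reactant at its lowest located minimum at B3LYP-D3(BJ)/def2-SVP in the gas phase on the chair path, 19.5 kcal/mol, is lower than that on the boat path, 21.5 kcal/mol.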